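The question: how does this step run along its path, bond by bond, from the reactants to the product?

At the reactant end of the path stand `C/[N+:5]([CH2-:8])=[CH:6]/[C:3](C)=O` and `C[CH:7]=[CH2:4]`, and the product end holds `C[N:5]1[CH2:8][CH2:4][C@@H:7](C)[C@H:6]1[C:3](C)=O`. As drawn, from left to right, this step is a 1,3-dipolar cycloaddition of an azomethine ylide to an alkene. In the ylide, N5 carries a formal positive charge, a methyl group, a double bond to C6 and a single bond to C8, and C8 carries the formal negative charge. C6 holds one hydrogen and C3, and C3 is the carbon of a carbonyl group with a methyl group of its own. C8, N5 and C6 are the three-atom unit that reacts. In the alkene, C7 bears a methyl group and C4 is the methylene end of the double bond; these two atoms are the two-atom unit.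

Reading the labels across the arrow, two bonds form, C6-C7 and C8-C4. C7-C4 and N5-C6 each drop to a single bond. The ring of the product runs N5, C8, C4, C7, C6 and back to N5, and the formal charges have gone. C3 on C6 and the methyl group on C7 stand on neighbouring ring atoms.

The drawing leaves open where the transition state lies, how high it stands and in what sequence the two new bonds change. The transition state on this path is exo, with the carbonyl group at C3 s-cis to the N5-C6 double bond. For all that comes next, here the level is B3LYP-D3(BJ)/def2-SVP in the gas phase, energies are told in electronic energy and a barrier is measured from the complex of the two partners, save where something else is named. In the same way, bond orders are Wiberg bond orders in the IAO basis.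

Where does the transition state lie? The transition state lies at 34% of the stretch of the path in which the bonds change. The atoms to look at there are C6, C7, C8 and C4: the point at 34% of the stretch of the path in which the bonds change has an electronic energy at B3LYP-D3(BJ)/def2-SVP in the gas phase of 6.9 kcal/mol above the complex of the two partners, with 2.70 Å for C6-C7 (bond order 0.20), 2.13 Å for C8-C4 (0.41).

How high is the climb to that point? The calculation arrives at a barrier that comes to 6.9 kcal/mol in electronic energy above the complex of the two partners at B3LYP-D3(BJ)/def2-SVP in the gas phase. Beside it stands a barrier that comes to 10.5 kcal/mol in electronic energy above the complex of the two partners at ωB97M-V/def2-TZVP//B3LYP-D3(BJ)/def2-SVP in the gas phase.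

How far have the two forming bonds moved by then? The two forming bonds have made 30% of their change in bond order at the transition state, on average: by that measure (under 40% early, over 60% late) it is early; where it lies on the way, in per cent of the stretch, is another measure.

Which of C6-C7 and C8-C4 has come further? At the transition state, C8-C4 is further along than C6-C7.

Do the two bonds change together or one after the other? Along the path C6-C7 lags behind C8-C4.

At which place does each bond pass the midpoint of its change? C8-C4 has made half of its change by 39% of the stretch of the path in which the bonds change, and C6-C7 has made half of its change by 62% of that stretch.

Then come C6-C7 and C8-C4 once more: the point at 74% of the stretch of the path in which the bonds change has an electronic energy at B3LYP-D3(BJ)/def2-SVP in the gas phase of 13.1 kcal/mol below the complex of the two partners, with 2.19 Å for C6-C7 (bond order 0.60), 1.58 Å for C8-C4 (0.94).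

The path goes on beyond the point at 74% of that stretch: the energy there is still 28.5 kcal/mol above the minimum at the product end of the path. The whole path has a reaction energy of -41.6 kcal/mol in electronic energy between the minima at the two ends of the path at B3LYP-D3(BJ)/def2-SVP in the gas phase.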